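In the reactant `CCC/C(C)=[C:6]1/[CH2:8][C:7](=O)[O:1]1`, a methyl and a propyl group sit on the alkene carbon attached to C6, C7 bears a carbonyl oxygen, and C8 is a methylene carbon with two hydrogens. The step as drawn is `CCC/C(C)=[C:6]1/[CH2:8][C:7](=O)[O:1]1>>CCCC(C)=[C:6]=[O:1].O=[C:7]=[CH2:8]`. As drawn, from left to right, this step is a [2+2] cycloreversion of a 4-alkylidene beta-lactone to two ketenes.

The left side holds a single molecule, whose ring has four members: three carbons and one oxygen. O1 joins C6 to C7, and C7 is the carbonyl carbon of this cyclic ester. C6 carries no hydrogen and is the ring end of the exocyclic carbon-carbon double bond. The right side holds two molecules. One is `CCCC(C)=[C:6]=[O:1]`, a ketene with the methyl and propyl groups on its terminal carbon; C6 is its central carbon and O1 its oxygen. The other is `[CH2:8]=[C:7]=O`, the parent ketene, with C8 as its methylene end and C7 as its central carbon. Two ring bonds are gone on the product side: C8-C6 breaks and C7-O1 breaks. These two bonds share no atom. No pair of atoms that was unbonded in the reactant is bonded in the products. C8-C7 rises to a double bond, and O1-C6 rises to a double bond.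

In this class one molecule becomes two; everything here is at B3LYP-D3(BJ)/def2-SVP in the gas phase, the geometries and harmonic frequencies too; each reaction energy is the difference between the separate, relaxed molecules of the two sides: what the product side has, less what the reactant side has; free energies are for ideal gases at 298.15 K, each species at 1 atm. This step has an electronic reaction energy of 31.1 kcal/mol; in free energy it stands at 14.1 kcal/mol: a correction of -17.0 kcal/mol. By itself the entropy term is -13.5 kcal/mol: each of the two products has translation and rotation of its own, where the one reactant had a single share; the rest of the correction, -3.5 kcal/mol, is zero-point energy and thermal enthalpy. Taking every class together, over 8,144 computed steps in which one molecule becomes two, none larger than 24 non-hydrogen atoms, around a median of -15.1 kcal/mol, four in five of the corrections lie from -17.1 kcal/mol to -13.3 kcal/mol; so a step of no known class is estimated by its electronic reaction energy less 15.1 kcal/mol, with 2.0 kcal/mol as the margin. That margin comes from the steps counted, most of which lose a small molecule, and does not hold for every class: many steps that split a molecule take off about 18 kcal/mol. In this class by itself 54 steps are counted: a median correction of -17.2 kcal/mol, with four in five from -17.7 kcal/mol to -16.9 kcal/mol; the step told here stands inside that range. The reaction energy in free energy of a further step of this class is estimated by its electronic reaction energy less 17.2 kcal/mol, the margin being 0.5 kcal/mol, as far as that range reaches from the median; the margins told here describe the correction's spread, not the reaction energy's accuracy. On this step, by the count of molecules alone, 31.1 kcal/mol less 15.1 kcal/mol gives 16.0 kcal/mol, 1.9 kcal/mol from the computed 14.1 kcal/mol: inside the count's margin of 2.0 kcal/mol. The class's rule, worked likewise: 31.1 kcal/mol less 17.2 kcal/mol gives 13.9 kcal/mol, 0.2 kcal/mol from the computed 14.1 kcal/mol, inside the class's margin of 0.5 kcal/mol; of the two the class's rule lands nearer.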